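`O=[N+]([O-])c1cccc([C@H:2]2[CH:5]=[CH:3][CH2:4][S@:1](=O)[O:8]2)c1`

C4-S1 and C2-O8 are the two bonds that have to be broken in `O=[N+]([O-])c1cccc([C@H:2]2[CH:5]=[CH:3][CH2:4][S@:1](=O)[O:8]2)c1>>O=[N+]([O-])c1cccc(/[CH:2]=[CH:5]\[CH:3]=[CH2:4])c1.O=[S:1]=[O:8]`. As drawn, from left to right, this step is a retro-hetero-Diels-Alder loss of sulfur dioxide from a sultine to a diene. No bond has to be made between atoms that stand apart in the reactant: every other change is a change of order along a bond already present.

The reactant is a six-membered ring with the atoms in the sequence C2, C5, C3, C4, S1, O8, closed by the bond from O8 back to C2. C2 bears one hydrogen, the ring oxygen O8, the alkene carbon C5 and an aryl ring. That aryl ring carries a nitro group meta to the carbon joined to C2. C5 and C3 each bear one hydrogen and share the carbon-carbon double bond of the ring. C4 is a methylene group between C3 and S1. S1 bears C4, O8 and one further oxygen outside the ring. That oxygen has no label, and its double bond to S1 is drawn on both sides of the reaction. C2 and S1 are both drawn as stereocentres.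

With C4-S1 and C2-O8 broken, the ring opens into two molecules. C4-C3 rises to a double bond, C5-C2 rises to a double bond, C3-C5 drops to a single bond, and O8-S1 rises to a double bond. The diene has a methylene end at C4 and bears its aryl ring on C2, with that ring and C3 drawn cis across C5-C2. In sulfur dioxide, S1 bears O8 and the unlabelled oxygen, each by a double bond. At the saddle point the six reacting atoms form a ring, and the transition state is endo.

Counted from the reactant at its lowest located minimum: electronic energies, gas phase, geometries from B3LYP-D3(BJ)/def2-SVP throughout. Between B3LYP/def2-SVP and B3LYP-D3(BJ)/def2-SVP this step's barrier moves by -2.1 kcal/mol: from 22.6 kcal/mol to 20.5 kcal/mol. The class's own record, 78 steps computed alike: a median move of -0.6 kcal/mol, eight of ten from -2.1 kcal/mol to +0.3 kcal/mol: this step lies at the lower edge of that span. In eight of ten or more of these steps the class's median, added to the barrier at B3LYP/def2-SVP, gave the barrier at B3LYP-D3(BJ)/def2-SVP to within 1.5 kcal/mol: on a next step of the class computed alike allow for that much. For this step the sum is 22.0 kcal/mol and the barrier at B3LYP-D3(BJ)/def2-SVP 20.5 kcal/mol: 1.5 kcal/mol apart, within the allowance.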